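How far apart are the two barriers computed for this step on one set of geometries, and what should I allow for on a next step of its class?

Read the drawing to begin with, `C/[N:1]=[CH:4]/[C:2](=O)[CH3:6]>>C[N:1]1[C:2](=O)[CH:4]1[CH3:6]`: a methyl group sits on N1, a hydrogen sits on C4, and C2 carries the carbonyl oxygen and the methyl group C6.

The steps of one class all share one pattern of changing bonds between the same elements; in this step a carbon-carbon bond forms, a carbon-nitrogen bond forms, a carbon-carbon bond breaks and a carbon-nitrogen double bond becomes a single bond; the members are steps that start from one molecule, taken from a public data set and computed anew. Of a structure only the changing bonds, and which of them have an atom in common, decide on membership; 10 non-hydrogen atoms is the largest member's size.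

The reactant is an open-chain imine: N1 is double-bonded to C4, and C4 is joined to C2, the carbon of a ketone group. N1 and C2 stand one atom apart, with C4 between them. C6-C2 breaks and C6-C4 forms, so the methyl group C6 passes from C2 to C4. C2-N1 forms, a new bond, and C4-N1 drops to a single bond. At the saddle point the reacting atoms form a ring of four atoms. The product holds a new three-membered ring of N1, C2 and C4, in which C2 bears the carbonyl oxygen, C4 bears C6 and a hydrogen, and N1 bears its methyl group.

Electronic energies in the gas phase, barriers from the minimum at the reactant end of the path; both levels on geometries from B3LYP-D3(BJ)/def2-SVP. From B3LYP/def2-SVP to B3LYP-D3(BJ)/def2-SVP this step's barrier goes from 80.5 kcal/mol to 79.6 kcal/mol: by -0.9 kcal/mol. Its class, 101 steps computed alike, has a median of -0.6 kcal/mol for that change, with eight of ten from -1.7 kcal/mol to 0.0 kcal/mol: this step lies inside that span. The class moves by -0.6 kcal/mol in the median, by less than its allowance; on a single step the median may help or not; what carries over to a next step computed alike is the barrier at B3LYP/def2-SVP plus the class's median, with an allowance of 1.1 kcal/mol, as an estimate of the barrier at B3LYP-D3(BJ)/def2-SVP: eight of ten or more of the counted steps lay inside. If nothing is added, this step's barrier at B3LYP/def2-SVP is 0.9 kcal/mol off the one at B3LYP-D3(BJ)/def2-SVP; with the median added the sum reads 79.9 kcal/mol and misses by 0.3 kcal/mol: within the allowance. This step is itself among the 101 steps counted.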